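`C[C:3]([O:1][CH2:7][C:9](c1ccc(F)cc1)=[CH2:2])=[S:4]`

You have one bond to make and one to break, S4-C2 and O1-C7, and both stand in this drawing: `C[C:3]([O:1][CH2:7][C:9](c1ccc(F)cc1)=[CH2:2])=[S:4]>>C[C:3](=[O:1])[S:4][CH2:2][C:9](c1ccc(F)cc1)=[CH2:7]`. The step drawn here, read from left to right, is a [3,3] rearrangement of an O-allylic thiono compound to the S-allylic thiolo compound, drawn as one step.

What are you looking at on the left? In `[CH2:2]=[C:9]([CH2:7][O:1][C:3](C)=[S:4])c1ccc(F)cc1`, C3 carries a methyl group, a double bond to S4 and a single bond to O1. O1 is joined to the methylene carbon C7, and C7 is joined to C9. C9 bears a para-fluorophenyl ring and a double bond to the terminal methylene carbon C2.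

What happens to the bonds next to the two that are made and broken? At C3, C3-O1 rises to a double bond and S4-C3 drops to a single bond. At C9, C7-C9 rises to a double bond and C9-C2 drops to a single bond.

What do you have on the right? In `[CH2:7]=[C:9]([CH2:2][S:4][C:3](C)=[O:1])c1ccc(F)cc1`, S4 links C3 to the methylene carbon C2, and C7 is the terminal methylene carbon.

And at the saddle point? There the reacting atoms O1, C3, S4, C2, C9 and C7 form a ring of six atoms, in a chair shape.

A barrier is counted from the reactant at its lowest located minimum; nothing was optimised in a solvent model: the gas-phase geometries are kept, and the energy in such a model is computed on them as they are; the level is B3LYP-D3(BJ)/def2-SVP throughout, and the kind of energy is electronic. The barrier of this step is 29.5 kcal/mol in the gas phase, 27.1 kcal/mol in a conductor-like polarizable continuum model of acetonitrile; the shift with the change of medium is -2.4 kcal/mol. Among the steps counted for the class, 367 in all, a median shift of -1.6 kcal/mol is found, and a span of -2.5 kcal/mol to -0.5 kcal/mol for eight of ten; this step, itself counted, lies within that span. With a further step of the class in view, the estimate of the barrier in the conductor-like model of acetonitrile is the value in the gas phase less 1.6 kcal/mol, in most cases within 1.1 kcal/mol, the farthest that the span runs from its median; that margin is on the change of medium alone; with 1.1 kcal/mol of margin on 1.6 kcal/mol, eight cases of ten share the sign of the shift, while its size runs from -2.5 kcal/mol to -0.5 kcal/mol. Carried out on this step, the rule gives 29.5 kcal/mol less 1.6 kcal/mol, that is 27.9 kcal/mol; the barrier computed in the conductor-like model of acetonitrile is 27.1 kcal/mol; the two lie 0.8 kcal/mol apart, inside the margin; the barrier in the gas phase, left as it is, lies 2.4 kcal/mol from the value computed in the conductor-like model of acetonitrile.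

How often such an estimate holds was counted on some computed cases of the class; for further cases it may hold less often.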